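What could the forecaster see, and what could it not? It saw the structures and the bonds that change, and it saw no number from any calculation. The step as drawn is `[NH2+:6](CCC)[C@]([O-:2])([C@@H]1[C@@H](C(N[C@H](C(=O)NCC(C)C)CC(C)C)=O)O1)OCC(F)(F)F.c1c[nH:3][c:8](cc1)=[O:1]>>N(CC(C)C)C(=O)[C@@H](NC([C@H]1O[C@@H]1[C@](OCC(F)(F)F)([NH:6]CCC)[OH:2])=O)CC(C)C.[c:8]1(cccc[n:3]1)[OH:1]`. The drawing shows a proton relay by way of 2-pyridone which converts a zwitterionic tetrahedral adduct into the neutral form. On the left, N6 carries H6 and a formal positive charge. O2, bonded to the same carbon as N6, carries a formal negative charge. The second molecule is the pyridone, with H3 on N3 and O1 on C8. On the right, the former H3 sits on O2 and the former H6 sits on O1. So O2-H3 and H6-O1 form, while N6-H6 and N3-H3 break. The drawing gives no energy and no distance at the transition state. Three things have to be asked of it: how high is the barrier, how close is H6 to O1, and how long is N3-H3 at the transition state?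

The forecaster reasoned that the alkoxide at O2 was the strongest base present. It reasoned that the N3-H3 bond was fairly acidic. The forecaster expected N3-H3 to be clearly stretched at the saddle point, with H3 moving towards O2. It expected H6 to sit mainly on N6 there. The forecaster thought that O1 should become more basic as the shuttle took on pyridonate character. H6 should then be drawn towards O1, the forecaster concluded. It pictured the H6-O1 contact as short, and as no formed bond. The forecaster argued that an early transition state and light atoms moving in a pre-organised ring should set the height of the barrier.

Can any of this be tested? A number can be weighed only once its origin is known. The energies and coordinates were computed with OrbMol v2, which is a neural network potential. Energies are gas-phase electronic energy, measured from the minimum at the start of the path; in that minimum the molecules lie together as one complex.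

What lies between the two sides in energy? The calculation yields a -2.6 kcal/mol reaction energy between the two end minima, the products staying together as one complex. And how high is the saddle point? The step has a barrier of 4.8 kcal/mol. The blind forecast of 3.0 kcal/mol for the barrier came out 1.8 kcal/mol too low. The barrier starts from a single arrangement and conformer of the partners, and a lower one is not ruled out.

Now the distances, and H6 comes up for inspection. The computed saddle point shows H6-O1 of length 1.49 Å at the transition state. The forecast of 1.50 Å for H6-O1 turned out 0.01 Å too long. What about the other side of that proton? The reactant has an N6-H6 length of 1.04 Å at the reactant end of the path, and the saddle point has an N6-H6 distance of 1.10 Å at the transition state.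

A distance alone does not say how much bond is present, so a second measure is needed. Bond orders are Wiberg's, from GFN2-xTB. The saddle point shows H6-O1 with a bond order of 0.19 at the saddle and N6-H6 with a bond order of 0.69. And the carbon-oxygen bond of the shuttle? The same structure has O1-C8 with a bond order of 1.38.

That leaves H3, the proton on the other edge of the ring of atoms. What has to be known on the O2 side? The calculation yields O2-H3 with a bond order of 0.50 and N3-H3 with a bond order of 0.37. The distance from O2 comes as O2-H3 measuring 1.15 Å at the transition state, beside O2-H3 measuring 0.99 Å at the end of the path. One length remains to be asked for. The reactant has N3-H3 at 1.05 Å at the path's reactant end, and the saddle point has N3-H3 measuring 1.35 Å in the transition state. The guess of 1.20 Å for N3-H3 was 0.15 Å too short. The potential imitates ωB97M-V/def2-TZVPD. To match DFT on similar steps, the energy of the saddle point was lowered by three tenths of a kcal/mol. Zero-point energy is left out of the electronic energies, while a hydrogen moves in this step.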